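Bonds to make and break in `[CH3:1][OH:5].C1CC[C:2](=[O:6])C1>>[CH2:1]=[O:5].C1CC[CH:2]([OH:6])C1`: H1-C2 and H5-O6 form, H1-C1 and O5-H5 break.

So two hydrogens change owners, and I want to keep straight where each one sits. The left partner is the one-carbon alcohol `[CH3:1][OH:5]`: C1 carries three hydrogens, H1 among them, and O5 carries H5. The right partner is cyclopentanone, `[O:6]=[C:2]1CCCC1`: a five-membered ring of carbons in which C2 is double-bonded to O6. The other four ring carbons bear no label, and no bond at them changes. Both molecules are neutral as drawn, and the reaction shows only these two partners, with no metal and no added acid or base.

Now walk through the atoms. H1 goes from carbon to carbon, C1 to C2. H5 goes from oxygen to oxygen, O5 to O6. Losing both hydrogens leaves C1 and O5 short of one bond each, and C1-O5 rises to a double bond. Gaining them takes C2-O6 the other way: it drops to a single bond. On the right of the arrow stand formaldehyde, `[CH2:1]=[O:5]`, with two hydrogens left on C1, and cyclopentanol, `[OH:6][CH:2]1CCCC1`, where C2 now bears the former H1 and O6 bears the former H5. The ring itself stays intact, still five carbons.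

Worth noting for later: each side of the arrow has one carbon-oxygen double bond and one alcohol group. The alcohol carbon of one partner ends up as a carbonyl carbon, and the carbonyl carbon of the other ends up as an alcohol carbon. Both hydrogens cross in the same step, through one saddle point. How high is that pass?

Energies are electronic, at B3LYP-D3(BJ)/def2-SVP; the barrier is counted from the complex of the two partners; each number in a solvent rests on single points at the gas-phase geometries and is set against the gas phase; 0.5 kcal/mol or less counts as about the same.

The calculation gives this step a barrier of 37.4 kcal/mol in the gas phase.

In the conductor-like model acetonitrile lowers the barrier by 0.3 kcal/mol and toluene lowers it by 0.1 kcal/mol: both count as about the same as in the gas phase.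

In SMD acetonitrile lowers the barrier by 0.5 kcal/mol and toluene leaves it unchanged to the tenth of a kcal/mol: both count as about the same as in the gas phase.

For each solvent the two continuum models, the conductor-like one and SMD, give barriers within 0.5 kcal/mol of each other.

By charge is meant the IAO charge.

The named atoms are C1, O5, H5 and H1 of the left partner and C2 and O6 of cyclopentanone, the atoms where H1-C2 and H5-O6 form, H1-C1 and O5-H5 break, C1-O5 rises to a double bond and C2-O6 drops to a single bond.

Signs aside, the named atoms bear 0.29 e less charge at the transition state than at the reactant end of the path.

Take 100 steps computed alike whose named atoms bear over 0.10 e less charge, signs aside, at the transition state: acetonitrile in the conductor-like model lowers the barrier in 30 of them, leaves it about the same in 35 and raises it in 35; this step is among the 35 with about the same barrier; in SMD acetonitrile leaves this step's barrier about the same.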